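New bonds to form in `CC(=O)/[CH:1]=[N+:4](/C)[O-:3].c1coc(C[C:2]#[CH:6])n1>>CC(=O)[C@@H:1]1[N:4](C)[O:3][C:2](Cc2ncco2)=[CH:6]1`: C1-C6 and O3-C2. The step drawn here, read from left to right, is a 1,3-dipolar cycloaddition of a nitrone to an alkyne. The nitrone carries a positive formal charge on N4 and a negative one on O3, and the product carries neither. The new ring in the product runs through C1, N4, O3, C2 and C6. Nothing drawn breaks outright. C1-N4 drops to a single bond, and C2 and C6 share a triple bond in the alkyne and a double bond in the product. The acetyl group stays on C1, and the methylene link to the oxazole ring stays on C2.

The saddle point and the minima on both sides were optimised at B3LYP-D3(BJ)/def2-SVP, in gas phase. At the saddle point the reacting atoms form a ring of five atoms, and the acetyl carbonyl group is s-trans to the C1-N4 bond. Every other level in these notes is a single point on those same geometries. So, open questions to keep straight. What does going to another level do to the barrier of this one saddle point? How high is the barrier at each level? What is the reaction energy at each level? One convention for everything below: unless the sentence names something else, read every energy as electronic energy at B3LYP-D3(BJ)/def2-SVP in the gas phase and every barrier as measured from the separated molecules.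

Two other levels to go through, one at a time. In electronic energy in the gas phase, the change from B3LYP-D3(BJ)/def2-SVP to PBE0-D3(BJ)/def2-TZVP//B3LYP-D3(BJ)/def2-SVP raises the barrier, counted from the separated molecules, by 3.3 kcal/mol. On to the next level: in electronic energy in the gas phase, the change from B3LYP-D3(BJ)/def2-SVP to ωB97X-D/6-311+G(d,p)//B3LYP-D3(BJ)/def2-SVP raises the barrier, counted from the separated molecules, by 5.5 kcal/mol.

For the heights themselves, keeping the structures of the saddle point and of the minima on both sides as B3LYP-D3(BJ)/def2-SVP gave them, the barrier in electronic energy above the separated molecules in the gas phase is 4.9 kcal/mol at B3LYP-D3(BJ)/def2-SVP, 8.2 kcal/mol at PBE0-D3(BJ)/def2-TZVP and 10.4 kcal/mol at ωB97X-D/6-311+G(d,p).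

The remaining item is the other end of the path, the product set against the two starting molecules. The calculation gives a -50.5 kcal/mol reaction energy between the separate, relaxed molecules of the two sides, in electronic energy at B3LYP-D3(BJ)/def2-SVP in the gas phase. Going over to the single points, the step comes out with a -52.3 kcal/mol reaction energy between the separate, relaxed molecules of the two sides, in electronic energy at PBE0-D3(BJ)/def2-TZVP//B3LYP-D3(BJ)/def2-SVP in the gas phase. The remaining level has a -50.8 kcal/mol reaction energy between the separate, relaxed molecules of the two sides, in electronic energy at ωB97X-D/6-311+G(d,p)//B3LYP-D3(BJ)/def2-SVP in the gas phase.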